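I look at the drawing first: `C[Se@@:7]([CH2:3][C:6](Cl)=[CH2:5])=[O:8]>>C[Se:7][O:8][CH2:5][C:6](Cl)=[CH2:3]`. Se7 carries a methyl group, the oxygen O8 and the methylene carbon C3. C3 is joined to C6. C6 bears the chlorine and a double bond to the terminal methylene C5. So the chlorine sits on the central carbon of the allyl unit.

Now the changes. C5-O8 forms. C3-Se7 breaks. C5-C6 drops to a single bond. C6-C3 rises to a double bond. Se7-O8 drops to a single bond. Se7, O8, C5, C6 and C3 make a ring of five atoms at the transition state.

As drawn, from left to right, this step is a [2,3]-sigmatropic rearrangement of an allylic sulfoxide or selenoxide (the Mislow-Evans type).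

How high is the climb? I begin with what a forecaster reasoned from the structures alone. The forecaster reasoned that the selenium-carbon bond was long and weak. It reasoned that the oxygen on selenium was strongly nucleophilic. The forecaster judged the chlorine to be nearly neutral. The forecaster concluded that the barrier would be low. The forecaster argued that a strong carbon-oxygen single bond would replace a weak selenium-carbon bond and a weak formal double bond to selenium. It expected a clearly downhill step.

Now I want the energy itself. The setting, unless another is named: electronic energy, ωB97M-V/def2-TZVP//B3LYP-D3(BJ)/def2-SVP, the gas phase, with a barrier measured from the reactant at its lowest located minimum. The climb comes out as a barrier of 18.5 kcal/mol at ωB97M-V/def2-TZVP//B3LYP-D3(BJ)/def2-SVP in the gas phase, in electronic energy, above the reactant at its lowest located minimum. The blind forecast of 13.0 kcal/mol for the barrier in electronic energy above the reactant at its lowest located minimum at ωB97M-V/def2-TZVP//B3LYP-D3(BJ)/def2-SVP in the gas phase came out 5.5 kcal/mol too low.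

I stay at the same saddle point and go through the kinds of energy. With zero-point energy I get a barrier of 17.8 kcal/mol at ωB97M-V/def2-TZVP//B3LYP-D3(BJ)/def2-SVP in the gas phase, in electronic energy with zero-point energy, above the reactant at its lowest located minimum. Next comes a barrier of 17.6 kcal/mol at ωB97M-V/def2-TZVP//B3LYP-D3(BJ)/def2-SVP in the gas phase, in enthalpy, above the reactant at its lowest located minimum.

The free energy of activation is the free-energy gap between the reactant and the saddle point. The calculation yields a barrier of 18.2 kcal/mol at ωB97M-V/def2-TZVP//B3LYP-D3(BJ)/def2-SVP in the gas phase, in free energy (harmonic, 1 atm), above the reactant at its lowest located minimum. I turn to the treatment of low modes. Here I read a barrier of 18.1 kcal/mol at ωB97M-V/def2-TZVP//B3LYP-D3(BJ)/def2-SVP in the gas phase, in free energy (low modes after Grimme, 1 atm), above the reactant at its lowest located minimum. Then I turn to the standard state. The harmonic treatment gives a barrier of 18.2 kcal/mol at ωB97M-V/def2-TZVP//B3LYP-D3(BJ)/def2-SVP in the gas phase, in free energy (harmonic, 1 M), above the reactant at its lowest located minimum. The Grimme treatment gives a barrier of 18.1 kcal/mol at ωB97M-V/def2-TZVP//B3LYP-D3(BJ)/def2-SVP in the gas phase, in free energy (low modes after Grimme, 1 M), above the reactant at its lowest located minimum.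

Now the starting point of the count. The minimum at the reactant end of the path is a starting point of its own. From there I read a barrier of 17.7 kcal/mol at ωB97M-V/def2-TZVP//B3LYP-D3(BJ)/def2-SVP in the gas phase, in electronic energy, above the minimum at the reactant end of the path.

Last comes where the step leads. The step has a reaction energy of -18.6 kcal/mol at B3LYP-D3(BJ)/def2-SVP in the gas phase, in electronic energy, between the minima at the two ends of the path. The path shows a reaction energy of -14.2 kcal/mol at ωB97M-V/def2-TZVP//B3LYP-D3(BJ)/def2-SVP in the gas phase, in electronic energy, between the minima at the two ends of the path. I also get a reaction energy of -14.1 kcal/mol at ωB97M-V/def2-TZVP//B3LYP-D3(BJ)/def2-SVP in the gas phase, in electronic energy, between the reactant and the product, each at its lowest located minimum. The blind forecast of -17.0 kcal/mol for the reaction energy in electronic energy between the reactant and the product, each at its lowest located minimum at ωB97M-V/def2-TZVP//B3LYP-D3(BJ)/def2-SVP in the gas phase came out 2.9 kcal/mol too low.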